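`C/[CH:5]=[CH:6]/[CH:7]=[CH:8]/C#N.FC(F)(F)[CH:1]=[O:4]>>C[C@@H:5]1[CH:6]=[CH:7][C@H:8](C#N)[C@H:1](C(F)(F)F)[O:4]1`

`C/[CH:5]=[CH:6]/[CH:7]=[CH:8]/C#N.C[CH:1]=[O:4]>>C[C@@H:5]1[CH:6]=[CH:7][C@H:8](C#N)[C@H:1](C)[O:4]1`

As drawn, from left to right, either reaction is a hetero-Diels-Alder reaction of a diene with a heterodienophile.

The single change between the two structures lies on C1, which carries a trifluoromethyl group in the trifluoromethyl member and a methyl group in the methyl member. The diene is the same nitrile in each case: the four carbons C5, C6, C7 and C8 form its conjugated unit, with a methyl group on C5 and the cyano group on C8. The heterodienophile is an aldehyde, trifluoroacetaldehyde in the trifluoromethyl member and acetaldehyde in the methyl member, and its reacting atoms are the carbonyl carbon C1 and the oxygen O4. Two bonds form: C8-C1 joins the chain end bearing the cyano group to the aldehyde carbon, and C5-O4 joins the chain end bearing the methyl group to the aldehyde oxygen. No bond breaks as drawn. In the same step, C1-O4 drops to a single bond, as do C6-C5 and C8-C7, and C7-C6 rises to a double bond. The varied group sits directly on C1, an atom of the new bond C8-C1. Each product is a six-membered ring of O4, C1, C8, C7, C6 and C5, a dihydropyran with one ring double bond, C7-C6. It bears the methyl group on C5, the cyano group on C8 and the varied group on C1, and C5, C8 and C1 are drawn as stereocentres.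

One set of geometries, from B3LYP-D3(BJ)/def2-SVP, serves both levels; a barrier means, for both members, the height above the separated molecules; electronic energy and the gas phase apply to every barrier here; which barrier is the lower is said only for gaps over 1.0 kcal/mol. At B3LYP-D3(BJ)/def2-SVP the calculation gives 12.3 kcal/mol for the trifluoromethyl member and 18.9 kcal/mol for the methyl member: the two lie 6.6 kcal/mol apart, and the trifluoromethyl member has the lower barrier. At ωB97M-V/def2-TZVP one finds a barrier of 17.6 kcal/mol for the trifluoromethyl member and of 23.0 kcal/mol for the methyl member, a gap of 5.4 kcal/mol with the trifluoromethyl member as the lower. From B3LYP-D3(BJ)/def2-SVP to ωB97M-V/def2-TZVP the trifluoromethyl member's barrier moves by +5.3 kcal/mol and the methyl member's by +4.1 kcal/mol; the gap, the methyl member's barrier less the trifluoromethyl member's, goes from +6.6 kcal/mol to +5.4 kcal/mol: a move of 1.2 kcal/mol. For the 509 pairs counted in this class, which 516 reactions make up, by size, the median move is 5.1 kcal/mol for a barrier and 0.5 kcal/mol for a gap, and eight gaps of ten move by 0.9 kcal/mol or less; counted over the 357 pairs whose gap is called at B3LYP-D3(BJ)/def2-SVP: the same order at ωB97M-V/def2-TZVP in 331, the other order in 1, too close to call in 25; this pair is among those counted. For a further pair of this class, take the gap at B3LYP-D3(BJ)/def2-SVP as the estimate of the gap at ωB97M-V/def2-TZVP, usually to within 0.9 kcal/mol; the barriers themselves move at least twice as far: 5.1 kcal/mol in the median against 0.5 kcal/mol; these numbers leave aside how near either level comes to the truth. Worked on this pair: a move of 1.2 kcal/mol, beyond the allowance of 0.9 kcal/mol; the order of the two holds, with the trifluoromethyl member the lower at B3LYP-D3(BJ)/def2-SVP as at ωB97M-V/def2-TZVP.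

How often such an estimate holds was counted on some computed cases of the class; for further cases it may hold less often.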